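`c1cncc([B:5](c2cccnc2)[CH2:2][C:1]#[N:8])c1`

As drawn, the boron atom B5 carries three substituents: two pyridine rings, each bonded through a ring carbon, and the methylene carbon C2. C2 also bears C1 of the cyano group, and C1 is triply bonded to the terminal nitrogen N8. The step as drawn is `c1cncc([B:5](c2cccnc2)[CH2:2][C:1]#[N:8])c1>>c1cncc([B:5](c2cccnc2)[N:8]=[C:1]=[CH2:2])c1`. The step drawn here, read from left to right, is a 1,3 shift of boron from carbon to nitrogen in alpha-boryl nitriles. B5-N8 forms and B5-C2 breaks. On the right, B5 keeps both rings and is bonded to N8, C2 is a methylene end drawn double to C1, and C1-N8 is drawn as a double bond.

From these structures the forecaster pictured a single rearrangement. It reasoned that B5 would bridge C2 and N8 in the transition state. The forecaster argued that the skeleton would have to bend strongly at C1 before N8 could reach B5. It reasoned that B5-C2 would have to loosen largely before B5-N8 could form. The forecaster expected these two costs to raise the barrier. It expected B5-C2 to change before B5-N8. The forecaster judged the two ends of the path to be roughly comparable in stability. With no intermediate between them, the transition state should lie near the middle of the path. Bond cleavage and bond formation should overlap through one transition state, and the path should run in a single stage.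

What follows is electronic energy at B3LYP-D3(BJ)/def2-SVP in the gas phase, with each barrier counted from the minimum at the reactant end of the path, wherever nothing else is named. By bond order is meant the Wiberg bond order in the IAO basis, by charge the IAO charge. Along the path, the bonds to watch are B5-N8 and B5-C2. 25% into the stretch of the path in which the bonds change, the electronic energy at B3LYP-D3(BJ)/def2-SVP in the gas phase stands at 19.3 kcal/mol above the minimum at the reactant end of the path; B5-N8 is 2.24 Å long (bond order 0.22), B5-C2 is 1.65 Å long (0.82).

Where does the transition state lie? The transition state comes at 49% of the stretch of the path in which the bonds change. And in bond order, how far along is that saddle point? The blind forecast that the transition state would be central holds: at the transition state the two forming and breaking bonds stand, on average, at 53% of their change in bond order; under 40% counts as early and over 60% as late, so it is central; the per cent of the stretch measures something else, the place on the way.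

Do B5-C2 and B5-N8 change together or one after the other? B5-C2 is half changed at 46% of the stretch of the path in which the bonds change, and B5-N8 is half changed at 51% of that stretch. The blind forecast that B5-C2 would change before B5-N8 along the path stays open: the calculation does not settle it. The forecast that the path would run in one stage holds: along the path the bonds change in one stage.

On the other side of the saddle point, the same pair comes up again: B5-N8 and B5-C2. 74% into the stretch of the path in which the bonds change, the electronic energy at B3LYP-D3(BJ)/def2-SVP in the gas phase stands at 20.3 kcal/mol above the minimum at the reactant end of the path; B5-N8 is 1.53 Å long (bond order 0.87), B5-C2 is 2.68 Å long (0.13). The point at 74% of that stretch is not the path's end: its energy stands 28.0 kcal/mol above the minimum at the product end of the path. The step comes with a reaction energy of -7.7 kcal/mol at B3LYP-D3(BJ)/def2-SVP in the gas phase, in electronic energy, between the minima at the two ends of the path.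

How high is the barrier of the whole step? The calculation finds a 26.8 kcal/mol barrier at ωB97M-V/def2-TZVP//B3LYP-D3(BJ)/def2-SVP in the gas phase, in electronic energy, above the minimum at the reactant end of the path. Beside it stands a 27.8 kcal/mol barrier at B3LYP-D3(BJ)/def2-SVP in the gas phase, in electronic energy, above the minimum at the reactant end of the path. The blind forecast of 35.0 kcal/mol for the barrier in electronic energy above the minimum at the reactant end of the path at B3LYP-D3(BJ)/def2-SVP in the gas phase came out 7.2 kcal/mol too high. On the same geometries the more reliable ωB97M-V/def2-TZVP gives this step a reaction energy of -0.7 kcal/mol.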